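Bonds to keep straight in `Fc1ccc(-c2cc[n:2]cc2)cc1.[CH2:4]1[O:7][O:6]1>>Fc1ccc(-c2cc[n+:2]([O-:7])cc2)cc1.[CH2:4]=[O:6]`: N2-O7 forms, O7-O6 breaks, O7-C4 breaks. O6-C4 rises to a double bond. On the left, C4, O6 and O7 make up a three-membered ring; on the right that ring is gone, O7 is bonded to N2 alone, N2 carries a formal positive charge and O7 a formal negative one, and C4 and O6 leave as `C=O`. The fluorinated benzene ring stays as drawn, attached to the pyridine ring at the carbon opposite N2. The step drawn here, read from left to right, is an oxidation of a pyridine at nitrogen to its N-oxide by a dioxirane.

For later me: the saddle point and the minima on both sides were optimised at B3LYP-D3(BJ)/def2-SVP, and each other level below is a single point on those geometries. Open questions: how high is the barrier at each level, what is the reaction energy there, and how big is the shift against the geometry's own level?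

The level is B3LYP-D3(BJ)/def2-SVP in the gas phase, the energies are given in electronic energy and a barrier is counted from the separated molecules, unless something else is named. My baseline for everything below is a 9.8 kcal/mol barrier in electronic energy above the separated molecules at B3LYP-D3(BJ)/def2-SVP in the gas phase. The step as a whole has a reaction energy of -34.7 kcal/mol in electronic energy between the separate, relaxed molecules of the two sides at B3LYP-D3(BJ)/def2-SVP in the gas phase.

First stop on the list: the calculation arrives at a 13.0 kcal/mol barrier in electronic energy above the separated molecules at B3LYP/6-31G(d)//B3LYP-D3(BJ)/def2-SVP in the gas phase. The two sides of the step are separated by a reaction energy of -29.5 kcal/mol in electronic energy between the separate, relaxed molecules of the two sides at B3LYP/6-31G(d)//B3LYP-D3(BJ)/def2-SVP in the gas phase. In electronic energy in the gas phase, the change from B3LYP-D3(BJ)/def2-SVP to B3LYP/6-31G(d)//B3LYP-D3(BJ)/def2-SVP raises the barrier, counted from the separated molecules, by 3.2 kcal/mol.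

Next, a different functional on the basis set of the baseline. Here the saddle point lies at a 13.6 kcal/mol barrier in electronic energy above the separated molecules at PBE0-D3(BJ)/def2-SVP//B3LYP-D3(BJ)/def2-SVP in the gas phase. For the whole step, note a reaction energy of -33.3 kcal/mol in electronic energy between the separate, relaxed molecules of the two sides at PBE0-D3(BJ)/def2-SVP//B3LYP-D3(BJ)/def2-SVP in the gas phase. In electronic energy in the gas phase, the change from B3LYP-D3(BJ)/def2-SVP to PBE0-D3(BJ)/def2-SVP//B3LYP-D3(BJ)/def2-SVP raises the barrier, counted from the separated molecules, by 3.8 kcal/mol.

Now a pair that shares one functional and differs in basis set. Its first member has an 18.9 kcal/mol barrier in electronic energy above the separated molecules at ωB97X-D/def2-SVP//B3LYP-D3(BJ)/def2-SVP in the gas phase, along with a reaction energy of -31.7 kcal/mol in electronic energy between the separate, relaxed molecules of the two sides at ωB97X-D/def2-SVP//B3LYP-D3(BJ)/def2-SVP in the gas phase. In electronic energy in the gas phase, the change from B3LYP-D3(BJ)/def2-SVP to ωB97X-D/def2-SVP//B3LYP-D3(BJ)/def2-SVP raises the barrier, counted from the separated molecules, by 9.1 kcal/mol. Its second member has a 19.4 kcal/mol barrier in electronic energy above the separated molecules at ωB97X-D/def2-TZVP//B3LYP-D3(BJ)/def2-SVP in the gas phase, along with a reaction energy of -29.7 kcal/mol in electronic energy between the separate, relaxed molecules of the two sides at ωB97X-D/def2-TZVP//B3LYP-D3(BJ)/def2-SVP in the gas phase. In electronic energy in the gas phase, the change from B3LYP-D3(BJ)/def2-SVP to ωB97X-D/def2-TZVP//B3LYP-D3(BJ)/def2-SVP raises the barrier, counted from the separated molecules, by 9.6 kcal/mol.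

One functional is left on my list. The saddle point now comes out with a 24.0 kcal/mol barrier in electronic energy above the separated molecules at M06-2X/6-31G(d)//B3LYP-D3(BJ)/def2-SVP in the gas phase. The step as a whole carries a reaction energy of -24.4 kcal/mol in electronic energy between the separate, relaxed molecules of the two sides at M06-2X/6-31G(d)//B3LYP-D3(BJ)/def2-SVP in the gas phase. In electronic energy in the gas phase, the change from B3LYP-D3(BJ)/def2-SVP to M06-2X/6-31G(d)//B3LYP-D3(BJ)/def2-SVP raises the barrier, counted from the separated molecules, by 14.2 kcal/mol.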